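Look at what sits on the reacting atoms in this reaction: `[BH3-:9][NH3+:5].C/[N:3]=[CH:2]/C1CCC1>>[BH2:9][NH2:5].C[NH:3][CH2:2]C1CCC1`. As drawn, from left to right, this step is a transfer of two hydrogens from an amine borane to an imine. Start with the left-hand molecule, `[BH3-:9][NH3+:5]`. You have a boron, B9, and a nitrogen, N5, joined by one bond, and each of them carries three hydrogens. B9 bears the formal negative charge and N5 the formal positive charge. Which hydrogens take part? They are named for the atoms they start on: H9 is one of the three on B9, and H5 is one of the three on N5. Now the partner, `C/[N:3]=[CH:2]/C1CCC1`. Its reacting bond is the double bond C2-N3. What sits on each end? N3 carries a methyl group and no hydrogen. C2 carries one hydrogen and a cyclobutyl group, a ring of four carbons joined to C2 through one ring carbon. You have two hydrogens to place and one double bond to receive them. Where does each one end up? H9 lands on carbon and H5 on nitrogen: H9-C2 forms and H5-N3 forms. Two bonds break, B9-H9 and H5-N5. C2-N3 drops to a single bond. What is new on the right? The amine `C[NH:3][CH2:2]C1CCC1` has two hydrogens on C2 beside the ring, and a hydrogen on N3 beside the methyl group. The other product, `[BH2:9][NH2:5]`, has two hydrogens on B9, two on N5, and no formal charges. Both barriers are electronic energies in the gas phase, counted from the separated molecules, on geometries from B3LYP-D3(BJ)/def2-SVP. The barrier of this step: 4.6 kcal/mol at B3LYP-D3(BJ)/def2-SVP; 8.6 kcal/mol at B3LYP-D3(BJ)/def2-TZVP; the move, +4.0 kcal/mol. Eight of ten of the 52 steps of its class computed alike show a move between +4.1 kcal/mol and +5.5 kcal/mol, with a median of +4.4 kcal/mol: this step lies under the lower end of that span. For a next step of this class computed alike: add the class's median to the barrier at B3LYP-D3(BJ)/def2-SVP and allow for 1.1 kcal/mol: in eight of ten or more of these steps the sum lay that near the barrier at B3LYP-D3(BJ)/def2-TZVP. This step's own sum, 9.0 kcal/mol, misses its barrier at B3LYP-D3(BJ)/def2-TZVP by 0.4 kcal/mol: within the allowance; the allowance is the longer of the span's two sides, so a step beyond the span's nearer end can still lie within the allowance; taken as it is, the barrier at B3LYP-D3(BJ)/def2-SVP misses that at B3LYP-D3(BJ)/def2-TZVP by 4.0 kcal/mol; this step is one of the 52 steps counted.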